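Notes to self, starting from the drawings. In `C[c:3]1o[c:7](C)[cH:2][cH:5]1` the carbons C3 and C7 each carry a methyl group, and both are bound to the ring oxygen. C5 sits next to C3, C2 sits next to C7, and each of those two carries one hydrogen. In `Fc1cc(F)cc([CH:6]=[O:8])c1` the carbon C6 carries one hydrogen, the double bond to O8, and a phenyl ring with fluorines on the two positions meta to C6. So each end of the furan ring that reacts bears a methyl group, and the carbonyl carbon bears the aryl ring.

The reaction as drawn is `C[c:3]1o[c:7](C)[cH:2][cH:5]1.Fc1cc(F)cc([CH:6]=[O:8])c1>>C[C@:3]12O[C@:7](C)([CH:2]=[CH:5]1)[O:8][C@@H:6]2c1cc(F)cc(F)c1`. Two bonds form, C3-C6 and C7-O8. C6-O8 drops to a single bond, C3-C5 and C2-C7 drop to single bonds, and C5-C2 rises to a double bond.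

The fork here is in the name and not in the bonds. Both paths make these same two bonds, and on each the reacting atoms form a ring of six atoms at the transition state. The endo path leads to `C[C@:7]12[CH:2]=[CH:5][C@:3](C)(O1)[C@@H:6](c1cc(F)cc(F)c1)[O:8]2` and the exo path leads to `C[C@:7]12[CH:2]=[CH:5][C@:3](C)(O1)[C@H:6](c1cc(F)cc(F)c1)[O:8]2`. The two drawings differ in the configuration at C6.

The forecaster pictured the difluorophenyl ring on C6 lying face-to-face against the furan ring in the endo arrangement. The forecaster argued that this contact would be attractive between an electron-poor aryl ring and an electron-rich diene. The exo arrangement would place the aryl ring near the furan oxygen lone pairs and the methyl group on C3, with mild repulsion and no attraction to make up for it. The forecaster reasoned that contact with the hydrogens on C2 and C5 would offset part of the endo gain. The forecaster judged that this offset would limit the gap between the two barriers. The forecaster expected that the endo path would have the lower barrier.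

Here the level is ωB97M-V/def2-TZVP//B3LYP-D3(BJ)/def2-SVP in the gas phase, energies are told in electronic energy and a barrier is measured from the separated molecules, save where something else is named. On the barriers themselves, the blind forecast that the endo path would have the lower barrier holds: the barrier in electronic energy above the separated molecules at ωB97M-V/def2-TZVP//B3LYP-D3(BJ)/def2-SVP in the gas phase on the exo path, 19.7 kcal/mol, is higher than that on the endo path, 18.6 kcal/mol. As for the size of the gap, the blind forecast of 1.5 kcal/mol for the gap by which the endo path would lie below the other, both barriers taken in electronic energy above the separated molecules at ωB97M-V/def2-TZVP//B3LYP-D3(BJ)/def2-SVP in the gas phase, came out 0.4 kcal/mol too large, which counts as a hit.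

Now the plain result for the two paths. The barrier in electronic energy above the separated molecules at ωB97M-V/def2-TZVP//B3LYP-D3(BJ)/def2-SVP in the gas phase of the endo path lies 1.1 kcal/mol below that of the exo path, and the endo path is favoured over the exo path, of the paths computed.

Next, the two sides of the reaction as a whole: the reaction energy in electronic energy between the separate, relaxed molecules of the two sides at ωB97M-V/def2-TZVP//B3LYP-D3(BJ)/def2-SVP in the gas phase on the exo path, -1.0 kcal/mol, and that on the endo path, -1.1 kcal/mol, are about the same.

What do the two transition states look like from the inside? For reading them, the bond orders are of Wiberg's kind, in the IAO basis and the charges are IAO charges, at B3LYP-D3(BJ)/def2-SVP. On where each saddle point stands along its path, the transition state is central in both paths. Set side by side, the two paths are about the same in the share of its change in bond order that C3-C6 has made, the share of its change in bond order that C7-O8 has made, the charge on C3, the charge on C7, the charge on C6 and the charge on O8, all at the transition state.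

One more thing worth keeping for later is how the pair of barriers looks from the calculation behind the geometries. There, the barrier in electronic energy above the separated molecules at B3LYP-D3(BJ)/def2-SVP in the gas phase on the endo path, 18.6 kcal/mol, is lower than that on the exo path, 19.8 kcal/mol.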